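The reactant `CC(C)O[C:4]1=[CH:9][CH2:2][S:5](=O)(=O)[CH2:7]1` is a five-membered ring in which the sulfonyl sulfur S5 is bonded to two methylene carbons, C2 and C7. C7 is attached to C4, which carries the isopropoxy group and is double-bonded to C9, and C9 closes the ring through C2. The reaction `CC(C)O[C:4]1=[CH:9][CH2:2][S:5](=O)(=O)[CH2:7]1>>CC(C)O[C:4]([CH:9]=[CH2:2])=[CH2:7].O=[S:5]=O` takes S5 out as sulfur dioxide: C2-S5 and C7-S5 break, C2-C9 and C4-C7 rise to double bonds, and C9-C4 drops to a single bond. The open product is `C=CC(=C)OC(C)C`.

The forecaster reasoned that plain methylene ends should offer no stabilization to lower the barrier. The forecaster judged that the step should resemble the fragmentation of the parent ring, with two strong sigma bonds lost and only one pi bond and a diene conjugation gained. The isopropoxy group on C4 was expected to trim the barrier a little, and it should also make the step slightly less uphill, since the product would gain extra delocalization. The forecaster reasoned that the reaction energy should stay uphill, since the entropy gain from releasing a small gas molecule would go uncounted in an electronic energy.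

Now the energies. What follows is electronic energy at ωB97M-V/def2-TZVP on geometries from B3LYP-D3(BJ)/def2-SVP in the gas phase wherever nothing else is named, with each barrier counted from the reactant at its lowest located minimum. In the calculation the step has a barrier in electronic energy above the reactant at its lowest located minimum at ωB97M-V/def2-TZVP//B3LYP-D3(BJ)/def2-SVP in the gas phase that comes to 33.0 kcal/mol. The blind forecast of 34.0 kcal/mol for the barrier in electronic energy above the reactant at its lowest located minimum at ωB97M-V/def2-TZVP//B3LYP-D3(BJ)/def2-SVP in the gas phase came out 1.0 kcal/mol too high, which counts as a hit. The far end of the step shows a reaction energy in electronic energy between the separate, relaxed molecules of the two sides at ωB97M-V/def2-TZVP//B3LYP-D3(BJ)/def2-SVP in the gas phase that comes to 17.3 kcal/mol. The blind forecast of 16.0 kcal/mol for the reaction energy in electronic energy between the separate, relaxed molecules of the two sides at ωB97M-V/def2-TZVP//B3LYP-D3(BJ)/def2-SVP in the gas phase came out 1.3 kcal/mol too low, which counts as a hit.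

A second starting point is available on the same path, and the same saddle point then carries a barrier in electronic energy above the minimum at the reactant end of the path at ωB97M-V/def2-TZVP//B3LYP-D3(BJ)/def2-SVP in the gas phase that comes to 30.6 kcal/mol.

The level of theory can be varied next, on unchanged structures. With the saddle point and the minima on both sides kept as optimised at B3LYP-D3(BJ)/def2-SVP, the barrier in electronic energy above the reactant at its lowest located minimum in the gas phase comes to 18.0 kcal/mol at B3LYP-D3(BJ)/def2-SVP, 21.0 kcal/mol at B3LYP-D3(BJ)/6-31G(d), 27.4 kcal/mol at M06-2X/6-311+G(d,p), 28.5 kcal/mol at M06-2X/6-31G(d) and 33.0 kcal/mol at ωB97M-V/def2-TZVP. Set against the geometry's own level, going from B3LYP-D3(BJ)/def2-SVP to B3LYP-D3(BJ)/6-31G(d)//B3LYP-D3(BJ)/def2-SVP, in electronic energy in the gas phase, raises the barrier, counted from the reactant at its lowest located minimum, by 3.0 kcal/mol. Changing the functional as well, going from B3LYP-D3(BJ)/def2-SVP to M06-2X/6-31G(d)//B3LYP-D3(BJ)/def2-SVP, in electronic energy in the gas phase, raises the barrier, counted from the reactant at its lowest located minimum, by 10.6 kcal/mol; likewise, going from B3LYP-D3(BJ)/def2-SVP to M06-2X/6-311+G(d,p)//B3LYP-D3(BJ)/def2-SVP, in electronic energy in the gas phase, raises the barrier, counted from the reactant at its lowest located minimum, by 9.4 kcal/mol.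

Continuum media come last. For the first of them, going from the gas phase to a conductor-like polarizable continuum model of acetonitrile at B3LYP-D3(BJ)/def2-SVP, in electronic energy, moves the barrier, counted from the reactant at its lowest located minimum, by 0.1 kcal/mol, which counts as about the same, and going from the gas phase to the SMD (solvation model based on density) continuum model of acetonitrile at B3LYP-D3(BJ)/def2-SVP, in electronic energy, moves the barrier, counted from the reactant at its lowest located minimum, by 0.2 kcal/mol, which counts as about the same. For the other, going from the gas phase to a conductor-like polarizable continuum model of toluene at B3LYP-D3(BJ)/def2-SVP, in electronic energy, moves the barrier, counted from the reactant at its lowest located minimum, by 0.2 kcal/mol, which counts as about the same, and going from the gas phase to the SMD (solvation model based on density) continuum model of toluene at B3LYP-D3(BJ)/def2-SVP, in electronic energy, moves the barrier, counted from the reactant at its lowest located minimum, by 0.4 kcal/mol, which counts as about the same.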